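Trust the drawing first, and only the drawing. The step as drawn is `[CH2:1]=[S+:6][O-:7].CO/[CH:9]=[CH:3]/C=O>>CO[C@@H:9]1[O:7][S:6][CH2:1][C@H:3]1C=O`. On the left stands a chain of three atoms: C1 is a methylene end bonded to S6, and S6 in turn carries O7. S6 bears the positive formal charge and O7 the negative one. The partner is an alkene with two different ends. C9 carries a methoxy group, bonded to it through the oxygen of that group, and C3 carries a formyl group. Each of these two alkene carbons also keeps one hydrogen.

The step drawn here, read from left to right, is a 1,3-dipolar cycloaddition of a sulfine (a thiocarbonyl oxide) to an alkene.

Check the drawing atom by atom. On the right, C1 is bonded to C3, the carbon with the formyl group, and O7 is bonded to C9, the carbon with the methoxy group. So C1-C3 and O7-C9 are the two new bonds. C3-C9 drops to a single bond, and so does C1-S6. The drawn product holds a ring of five atoms: C9, O7, S6, C1 and C3. The methoxy group stays on C9, the formyl group stays on C3, and both of these ring carbons are stereocentres as drawn. The formal charges are gone from the right-hand side. The transition state is exo, with the formyl group as the reference group, and s-trans at the carbonyl group on C3.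

Any number needs its terms stated first. What follows is electronic energy at B3LYP-D3(BJ)/def2-SVP in the gas phase wherever nothing else is named, with each barrier counted from the complex of the two partners. Bond orders are Wiberg bond orders in the IAO basis and charges are IAO charges.

Where does the transition state lie? The transition state comes at 39% of the stretch of the path in which the bonds change. Look there at C1-C3 and O7-C9: 39% into the stretch of the path in which the bonds change, the electronic energy at B3LYP-D3(BJ)/def2-SVP in the gas phase stands at 14.2 kcal/mol above the complex of the two partners; C1-C3 is 2.13 Å long (bond order 0.43), O7-C9 is 2.26 Å long (0.27). Judged by how far the bond changes have come, the transition state is early. Along the path the bonds change in one stage.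

How high is the climb to that transition state? It comes out as a barrier of 14.2 kcal/mol in electronic energy above the complex of the two partners at B3LYP-D3(BJ)/def2-SVP in the gas phase. A second level stands beside it: a barrier of 21.6 kcal/mol in electronic energy above the complex of the two partners at ωB97M-V/def2-TZVP//B3LYP-D3(BJ)/def2-SVP in the gas phase.

What has become of C1-C3 and O7-C9 on the far side of the transition state? 99% into the stretch of the path in which the bonds change, the electronic energy at B3LYP-D3(BJ)/def2-SVP in the gas phase stands at 26.0 kcal/mol below the complex of the two partners; C1-C3 is 1.57 Å long (bond order 0.97), O7-C9 is 1.52 Å long (0.88). The point at 99% of that stretch is not the path's end: its energy stands 7.5 kcal/mol above the minimum at the product end of the path. The calculation finds a -33.5 kcal/mol reaction energy in electronic energy between the minima at the two ends of the path at B3LYP-D3(BJ)/def2-SVP in the gas phase. A basis as small as def2-SVP describes oxidised sulfur poorly. On the same geometries the more reliable ωB97M-V/def2-TZVP gives this step a reaction energy of -28.7 kcal/mol.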